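Before any energy is quoted, what do the drawn structures say? The reactant `C[C@H]1[CH2:6][C@H:4]1[CH2:5][CH:1]=[O:3]` holds a three-membered carbon ring that bears a methyl group on one carbon and, on C4, a side chain: the methylene C5 and then the aldehyde carbon C1 with its oxygen O3. The third ring carbon, C6, is a methylene group, and H6 is one of its hydrogens. The products are `CC1[CH:6]=[CH:4]1` and `[OH:3][CH:1]=[CH2:5]`.

Which bonds have to change to get from one side to the other? O3-H6 forms, C6-H6 breaks and C4-C5 breaks. C6-C4 rises to a double bond inside the small ring, C5-C1 rises to a double bond, and C1-O3 drops to a single bond. At the saddle point the reacting atoms H6, O3, C1, C5, C4 and C6 form a ring of six atoms.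

What must be fixed before a barrier means anything? The starting point of the count, the kind of energy, the medium and the level at which the structures were optimised. The convention is this: barriers are counted from the minimum at the reactant end of the path; unless something else is named they are given in electronic energy, in the gas phase, at B3LYP-D3(BJ)/def2-SVP.

How high is the saddle point at the level that found it? The optimised structures yield a 71.8 kcal/mol barrier in electronic energy above the minimum at the reactant end of the path at B3LYP-D3(BJ)/def2-SVP in the gas phase. Where does the product end lie? The same structures give a 54.6 kcal/mol reaction energy in electronic energy between the minima at the two ends of the path at B3LYP-D3(BJ)/def2-SVP in the gas phase.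

What does a second level say on these structures? The single points return a 72.8 kcal/mol barrier in electronic energy above the minimum at the reactant end of the path at M06-2X/def2-TZVP//B3LYP-D3(BJ)/def2-SVP in the gas phase. For the two ends of the path they return a 51.1 kcal/mol reaction energy in electronic energy between the minima at the two ends of the path at M06-2X/def2-TZVP//B3LYP-D3(BJ)/def2-SVP in the gas phase.

And the third level? Here the calculation finds a 75.7 kcal/mol barrier in electronic energy above the minimum at the reactant end of the path at ωB97M-V/def2-TZVP//B3LYP-D3(BJ)/def2-SVP in the gas phase. Beside it stands a 53.3 kcal/mol reaction energy in electronic energy between the minima at the two ends of the path at ωB97M-V/def2-TZVP//B3LYP-D3(BJ)/def2-SVP in the gas phase.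

By how much does this last barrier differ from the one at the geometry's own level, and in which direction? As computed, going from B3LYP-D3(BJ)/def2-SVP to ωB97M-V/def2-TZVP//B3LYP-D3(BJ)/def2-SVP, in electronic energy in the gas phase, raises the barrier, counted from the minimum at the reactant end of the path, by 3.9 kcal/mol.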